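Read the drawn step for its bonds: `Fc1c(F)c(F)c([N:4]=[N+:2]=[N-:3])c(F)c1F.CC(=O)[C:1]#[CH:5]>>CC(=O)[c:1]1[n:3][n:2][n:4](-c2c(F)c(F)c(F)c(F)c2F)[cH:5]1`. N4-C5 forms and N3-C1 forms, and in the drawing no bond breaks outright. N4 is the azide nitrogen that carries the pentafluorophenyl ring, and N3 is the end nitrogen of the azide. C5 is the alkyne carbon with the hydrogen, and C1 is the alkyne carbon with the acetyl group. The product has a five-membered ring of C1, N3, N2, N4 and C5. The step drawn here, read from left to right, is a 1,3-dipolar cycloaddition of an azide to an alkyne.

At which level was the path located? The saddle point and the minima on both sides were optimised at B3LYP-D3(BJ)/def2-SVP. Every other level in this account is a single point on those geometries.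

How high is the saddle point at the geometry's own level, and what energy separates the two sides of the step? What follows is electronic energy at B3LYP-D3(BJ)/def2-SVP in the gas phase, with each barrier counted from the separated molecules, wherever nothing else is named. The calculation arrives at a barrier of 10.1 kcal/mol in electronic energy above the separated molecules at B3LYP-D3(BJ)/def2-SVP in the gas phase. For the whole step, it has a reaction energy that comes to -75.2 kcal/mol in electronic energy between the separate, relaxed molecules of the two sides at B3LYP-D3(BJ)/def2-SVP in the gas phase.

What does B3LYP/def2-SVP give, with its basis set shared with the geometry's own level? The single point carries a barrier of 15.7 kcal/mol in electronic energy above the separated molecules at B3LYP/def2-SVP//B3LYP-D3(BJ)/def2-SVP in the gas phase. The step as a whole shows a reaction energy that comes to -69.4 kcal/mol in electronic energy between the separate, relaxed molecules of the two sides at B3LYP/def2-SVP//B3LYP-D3(BJ)/def2-SVP in the gas phase. In electronic energy in the gas phase, the change from B3LYP-D3(BJ)/def2-SVP to B3LYP/def2-SVP//B3LYP-D3(BJ)/def2-SVP raises the barrier, counted from the separated molecules, by 5.6 kcal/mol.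

Now the basis set is exchanged. What comes of B3LYP-D3(BJ)/6-31G(d)? This single point yields a barrier of 8.8 kcal/mol in electronic energy above the separated molecules at B3LYP-D3(BJ)/6-31G(d)//B3LYP-D3(BJ)/def2-SVP in the gas phase. Across the step stands a reaction energy that comes to -76.9 kcal/mol in electronic energy between the separate, relaxed molecules of the two sides at B3LYP-D3(BJ)/6-31G(d)//B3LYP-D3(BJ)/def2-SVP in the gas phase. In electronic energy in the gas phase, the change from B3LYP-D3(BJ)/def2-SVP to B3LYP-D3(BJ)/6-31G(d)//B3LYP-D3(BJ)/def2-SVP lowers the barrier, counted from the separated molecules, by 1.3 kcal/mol.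

Keeping that basis set, what does another functional give, in M06-2X/6-31G(d)? The saddle point here has a barrier of 14.3 kcal/mol in electronic energy above the separated molecules at M06-2X/6-31G(d)//B3LYP-D3(BJ)/def2-SVP in the gas phase. The two ends of the step are separated by a reaction energy that comes to -80.7 kcal/mol in electronic energy between the separate, relaxed molecules of the two sides at M06-2X/6-31G(d)//B3LYP-D3(BJ)/def2-SVP in the gas phase. In electronic energy in the gas phase, the change from B3LYP-D3(BJ)/def2-SVP to M06-2X/6-31G(d)//B3LYP-D3(BJ)/def2-SVP raises the barrier, counted from the separated molecules, by 4.2 kcal/mol.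

Back on the basis set of the geometry, how does PBE0-D3(BJ)/def2-SVP place the same structures? The calculation assigns a barrier of 10.0 kcal/mol in electronic energy above the separated molecules at PBE0-D3(BJ)/def2-SVP//B3LYP-D3(BJ)/def2-SVP in the gas phase. For the step from azide and alkyne to the ring, there is a reaction energy that comes to -84.4 kcal/mol in electronic energy between the separate, relaxed molecules of the two sides at PBE0-D3(BJ)/def2-SVP//B3LYP-D3(BJ)/def2-SVP in the gas phase. In electronic energy in the gas phase, the change from B3LYP-D3(BJ)/def2-SVP to PBE0-D3(BJ)/def2-SVP//B3LYP-D3(BJ)/def2-SVP moves the barrier, counted from the separated molecules, by 0.1 kcal/mol: the two values count as about the same.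

One level remains, and it differs from the geometry's own in both functional and basis set: what does ωB97X-D/def2-TZVP give? The saddle point carries a barrier of 18.1 kcal/mol in electronic energy above the separated molecules at ωB97X-D/def2-TZVP//B3LYP-D3(BJ)/def2-SVP in the gas phase. The full step comes with a reaction energy that comes to -74.7 kcal/mol in electronic energy between the separate, relaxed molecules of the two sides at ωB97X-D/def2-TZVP//B3LYP-D3(BJ)/def2-SVP in the gas phase. In electronic energy in the gas phase, the change from B3LYP-D3(BJ)/def2-SVP to ωB97X-D/def2-TZVP//B3LYP-D3(BJ)/def2-SVP raises the barrier, counted from the separated molecules, by 8.0 kcal/mol.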